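Which groups sit on the atoms that react? The reactant `CC(C)/[C:2](=[CH:1]/[O:3][C:6](C)=O)[C:8](C)=[O:9]` carries an acetyl group on O3. O3 is bonded to C1, which bears one hydrogen and a double bond to C2. C2 bears an isopropyl group and is bonded to C8, and C8 carries a methyl group and the carbonyl oxygen O9. The product is `CC(C)/[C:2]([CH:1]=[O:3])=[C:8](\C)[O:9][C:6](C)=O`.

As drawn, from left to right, this step is a 1,5-shift of an acyl group between the two oxygens of an enol ester of a 1,3-dicarbonyl compound. O9-C6 forms and O3-C6 breaks. C1-O3 rises to a double bond and C8-C2 rises to a double bond. O9-C8 drops to a single bond and C2-C1 drops to a single bond.

What height should such a shift have? The forecaster pictured C6 bound partially to both oxygens at the saddle point. It reasoned that this shift would avoid charge separation. The forecaster argued that an uncatalysed acyl transfer would still demand considerable bond reorganisation. It expected the isopropyl group on C2 and the methyl group on C8 to burden the new tetrasubstituted alkene.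

And the balance of the two sides? The forecaster expected the trade-offs nearly to cancel. It reasoned that turning a ketone carbonyl into an aldehyde carbonyl would cost a little. It thought that a more substituted alkene and conjugation of the aldehyde would pay a little back. The forecaster concluded that the step should be close to thermoneutral and slightly uphill.

A sceptic must first ask what is being counted. Energies are given in electronic energy at ωB97M-V/def2-TZVP//B3LYP-D3(BJ)/def2-SVP in the gas phase, unless something else is named, and a barrier is counted from the reactant at its lowest located minimum.

How high, then, is the saddle point? The calculation arrives at a barrier in electronic energy above the reactant at its lowest located minimum at ωB97M-V/def2-TZVP//B3LYP-D3(BJ)/def2-SVP in the gas phase that comes to 20.0 kcal/mol. The blind forecast of 28.0 kcal/mol for the barrier in electronic energy above the reactant at its lowest located minimum at ωB97M-V/def2-TZVP//B3LYP-D3(BJ)/def2-SVP in the gas phase lies 8.0 kcal/mol over the calculated value.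

Is bare electronic energy the right currency? Zero-point energy brings a barrier in electronic energy with zero-point energy above the reactant at its lowest located minimum at ωB97M-V/def2-TZVP//B3LYP-D3(BJ)/def2-SVP in the gas phase that comes to 19.1 kcal/mol. Enthalpy then offers a barrier in enthalpy above the reactant at its lowest located minimum at ωB97M-V/def2-TZVP//B3LYP-D3(BJ)/def2-SVP in the gas phase that comes to 18.6 kcal/mol. Free energy asks how soft vibrations are to be treated, and the harmonic treatment yields a barrier in free energy (harmonic, 1 atm) above the reactant at its lowest located minimum at ωB97M-V/def2-TZVP//B3LYP-D3(BJ)/def2-SVP in the gas phase that comes to 20.7 kcal/mol. The treatment of low modes after Grimme gives each vibration an entropy between that of a harmonic oscillator and that of a free rotor, the closer to the rotor the softer the vibration, while zero-point energy and enthalpy stay harmonic. With that treatment the figure is a barrier in free energy (low modes after Grimme, 1 atm) above the reactant at its lowest located minimum at ωB97M-V/def2-TZVP//B3LYP-D3(BJ)/def2-SVP in the gas phase that comes to 20.0 kcal/mol. Going from electronic energy to free energy (low modes after Grimme, 1 atm) at B3LYP-D3(BJ)/def2-SVP in the gas phase moves the barrier, counted from the reactant at its lowest located minimum, by 0.0 kcal/mol, which counts as about the same.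

Does the standard state matter? The harmonic treatment now stands at a barrier in free energy (harmonic, 1 M) above the reactant at its lowest located minimum at ωB97M-V/def2-TZVP//B3LYP-D3(BJ)/def2-SVP in the gas phase that comes to 20.7 kcal/mol. The treatment of low modes stands at a barrier in free energy (low modes after Grimme, 1 M) above the reactant at its lowest located minimum at ωB97M-V/def2-TZVP//B3LYP-D3(BJ)/def2-SVP in the gas phase that comes to 20.0 kcal/mol.

From where is the climb counted? Everything so far starts at the reactant at its lowest located minimum. The minimum at the reactant end of the path is a starting point of its own, and from it the calculation reports a barrier in electronic energy above the minimum at the reactant end of the path at ωB97M-V/def2-TZVP//B3LYP-D3(BJ)/def2-SVP in the gas phase that comes to 15.2 kcal/mol.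

Where does the step lead? The path ends with a reaction energy in electronic energy between the minima at the two ends of the path at ωB97M-V/def2-TZVP//B3LYP-D3(BJ)/def2-SVP in the gas phase that comes to 0.6 kcal/mol. The same two minima give a reaction energy in electronic energy between the minima at the two ends of the path at B3LYP-D3(BJ)/def2-SVP in the gas phase that comes to -0.3 kcal/mol. The separate molecules give a reaction energy in electronic energy between the separate, relaxed molecules of the two sides at ωB97M-V/def2-TZVP//B3LYP-D3(BJ)/def2-SVP in the gas phase that comes to 4.1 kcal/mol. The blind forecast of 2.0 kcal/mol for the reaction energy in electronic energy between the separate, relaxed molecules of the two sides at ωB97M-V/def2-TZVP//B3LYP-D3(BJ)/def2-SVP in the gas phase lies 2.1 kcal/mol under the calculated value.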